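The groups on and next to the reacting atoms can be read from the drawing: `CC(C)/[CH:1]=[S+:2]/[O-:9].c1cc([CH:8]=[CH2:5])cs1>>CC(C)[C@@H:1]1[S:2][O:9][CH2:5][C@@H:8]1c1ccsc1`.

As drawn, from left to right, this step is a 1,3-dipolar cycloaddition of a sulfine (a thiocarbonyl oxide) to an alkene. This sulfine has two forms, and this step starts from the one with the larger group on carbon across from the oxygen; its barrier and reaction energy count from that form alone.

What sits on the sulfine? Its carbon, C1, bears one hydrogen and an isopropyl group and is doubly bonded to S2, which carries a formal positive charge. O9, singly bonded to S2, carries the formal negative charge.

What sits on the alkene? C8 bears one hydrogen and a thiophene ring, attached through a ring carbon that is not adjacent to the ring sulfur. C5, at the other end of the double bond, is a methylene end with two hydrogens.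

Which bonds form? Two: C1-C8 forms between the sulfine carbon and the ring-bearing alkene carbon, and O9-C5 forms between the oxygen and the methylene end.

Which double bonds are lost as drawn? C1-S2 drops to a single bond, and C8-C5 drops to a single bond.

What is the product? In `CC(C)[C@@H:1]1[S:2][O:9][CH2:5][C@@H:8]1c1ccsc1`, a five-membered ring runs through C1, S2, O9, C5 and C8 and has no formal charges. C1 and C8 are stereocentres.

The barriers told here are electronic energies, all at B3LYP-D3(BJ)/def2-SVP; the zero of every barrier is the separated molecules; nothing was optimised in a solvent model: the gas-phase geometries are kept, and the energy in such a model is computed on them as they are. For this step the calculation gives a barrier of 6.7 kcal/mol in the gas phase and of 8.3 kcal/mol in a conductor-like polarizable continuum model of toluene, and the shift is +1.6 kcal/mol. Among the steps counted for the class, 492 in all, the same change of medium shifts the barrier by +1.3 kcal/mol in the median, and by +0.7 kcal/mol to +1.9 kcal/mol in eight of ten; this step belongs to those counted and lies within that span. With a further step of the class in view, add 1.3 kcal/mol to the value in the gas phase, and the result estimates that step's barrier in the conductor-like model of toluene, plus or minus 0.6 kcal/mol, the farthest that the span runs from its median; what the margin covers is the shift's spread among the counted steps, not a model's error. Carried out on this step, the rule gives 6.7 kcal/mol plus 1.3 kcal/mol, that is 8.0 kcal/mol, beside 8.3 kcal/mol computed in the conductor-like model of toluene; the two lie 0.3 kcal/mol apart, inside the margin; had nothing been added, 1.6 kcal/mol would lie between the two. The def2-SVP basis is too small for the bonds of oxidised sulfur. With the geometries unchanged, a better level, ωB97M-V/def2-TZVP, gives this step a gas-phase barrier of 18.3 kcal/mol.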